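I begin with the drawing: `C[C:9](C)=[S+:2][O-:7].CC(=O)N(C)C[C:1]#[CH:6]>>CC(=O)N(C)C[C:1]1=[CH:6][O:7][S:2][C:9]1(C)C`. C9 carries two methyl groups and is double-bonded to S2. S2 bears a formal positive charge and is bonded to O7, which bears a formal negative one. In the other molecule, C1 and C6 share a triple bond. C6 carries one hydrogen. C1 carries a methylene arm that ends in a nitrogen with a methyl group and an acetyl group. Two bonds must form: C9-C1 and O7-C6. C9-S2 drops to a single bond. The drawn triple bond C1-C6 becomes a double bond. The product ring holds five atoms: C1, C6, O7, S2 and C9.

The step drawn here, read from left to right, is a 1,3-dipolar cycloaddition of a sulfine (a thiocarbonyl oxide) to an alkyne.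

Before any number, I take the blind forecast in order. One would expect the dimethyl end to raise the barrier somewhat when it meets the substituted alkyne carbon. The forecaster reasoned that sulfines would be only moderately reactive dipoles. It reasoned that the terminal oxygen would not be very nucleophilic and that the carbon-sulfur pi bond would have to be sacrificed. An alkyne should also be a stiffer, less polarizable partner than an alkene. The forecaster reasoned that two new sigma bonds would replace one alkyne pi bond and the weak carbon-sulfur pi bond. It thought the weak sulfur-oxygen single bond would limit the product's stabilization. The forecaster concluded that the step would still be clearly exothermic.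

Now I need an energy. Barriers are counted from the separated molecules; unless something else is named they are given in electronic energy, in the gas phase, at ωB97M-V/def2-TZVP//B3LYP-D3(BJ)/def2-SVP. The calculation gives a barrier in electronic energy above the separated molecules at ωB97M-V/def2-TZVP//B3LYP-D3(BJ)/def2-SVP in the gas phase that comes to 23.4 kcal/mol. The blind forecast of 24.0 kcal/mol for the barrier in electronic energy above the separated molecules at ωB97M-V/def2-TZVP//B3LYP-D3(BJ)/def2-SVP in the gas phase lies 0.6 kcal/mol over the calculated value and counts as a hit.

I keep that zero and change the kind of energy. Zero-point energy is my next layer. With it I reach a barrier in electronic energy with zero-point energy above the separated molecules at ωB97M-V/def2-TZVP//B3LYP-D3(BJ)/def2-SVP in the gas phase that comes to 25.0 kcal/mol.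

The enthalpy of activation is the enthalpy difference between the saddle point and the starting molecules, with vibrational and thermal energy included. Here I write down a barrier in enthalpy above the separated molecules at ωB97M-V/def2-TZVP//B3LYP-D3(BJ)/def2-SVP in the gas phase that comes to 24.2 kcal/mol.

Then I go to free energy. The harmonic treatment comes to a barrier in free energy (harmonic, 1 atm) above the separated molecules at ωB97M-V/def2-TZVP//B3LYP-D3(BJ)/def2-SVP in the gas phase that comes to 38.9 kcal/mol. With the low modes treated after Grimme I have a barrier in free energy (low modes after Grimme, 1 atm) above the separated molecules at ωB97M-V/def2-TZVP//B3LYP-D3(BJ)/def2-SVP in the gas phase that comes to 39.3 kcal/mol.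

The standard state is the last switch. Harmonic modes there give a barrier in free energy (harmonic, 1 M) above the separated molecules at ωB97M-V/def2-TZVP//B3LYP-D3(BJ)/def2-SVP in the gas phase that comes to 37.0 kcal/mol. Grimme's low modes there give a barrier in free energy (low modes after Grimme, 1 M) above the separated molecules at ωB97M-V/def2-TZVP//B3LYP-D3(BJ)/def2-SVP in the gas phase that comes to 37.4 kcal/mol.

Now I move the zero. The two partners can sit together as a complex, and I count from that minimum. The calculation places a barrier in electronic energy above the complex of the two partners at ωB97M-V/def2-TZVP//B3LYP-D3(BJ)/def2-SVP in the gas phase that comes to 31.5 kcal/mol on that footing. From the same complex I note a barrier in free energy (harmonic, 1 atm) above the complex of the two partners at ωB97M-V/def2-TZVP//B3LYP-D3(BJ)/def2-SVP in the gas phase that comes to 35.1 kcal/mol.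

One more figure concerns the distance between the two zeros. Counted from the complex of the two partners the barrier in electronic energy at B3LYP-D3(BJ)/def2-SVP in the gas phase is 11.7 kcal/mol higher than counted from the separated molecules. One caution: in a basis of this size each partner borrows the other's basis functions once the two are close, which lowers the complex and the transition state by a few kcal/mol against the separated molecules (basis-set superposition).

Last, I ask where the step leads. The step has a reaction energy in electronic energy between the separate, relaxed molecules of the two sides at ωB97M-V/def2-TZVP//B3LYP-D3(BJ)/def2-SVP in the gas phase that comes to -50.5 kcal/mol. The blind forecast of -33.0 kcal/mol for the reaction energy in electronic energy between the separate, relaxed molecules of the two sides at ωB97M-V/def2-TZVP//B3LYP-D3(BJ)/def2-SVP in the gas phase lies 17.5 kcal/mol over the calculated value. The path has a reaction energy in electronic energy between the minima at the two ends of the path at ωB97M-V/def2-TZVP//B3LYP-D3(BJ)/def2-SVP in the gas phase that comes to -42.3 kcal/mol. It also has a reaction energy in electronic energy between the minima at the two ends of the path at B3LYP-D3(BJ)/def2-SVP in the gas phase that comes to -51.0 kcal/mol.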